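On seeing the two structures the forecaster thought of a strongly polarized match between a good donor and a powerful acceptor. The reaction as drawn is `C/[N+:2]([CH2-:4])=[CH:10]/[C:8](C)=[O:9].C/[CH:3]=[CH:6]/[N+](=O)[O-]>>C[N:2]1[CH2:4][C@@H:6]([N+](=O)[O-])[C@H:3](C)[C@H:10]1[C:8](C)=[O:9]`. As drawn, from left to right, this step is a 1,3-dipolar cycloaddition of an azomethine ylide to an alkene. Partner A is `[CH2-:4]/[N+:2](C)=[CH:10]\[C:8](C)=[O:9]`, which bears N2, C4, C8, O9 and C10, and partner B is `C/[CH:3]=[CH:6]/[N+](=O)[O-]`, which bears C3 and C6. The product is a five-membered ring with one nitrogen atom. Two bonds form, C10-C3 and C4-C6, and the ring runs from N2 through C4, C6, C3 and C10 back to N2. C3-C6 and C10-N2 each drop to a single bond in the ring. N2 carries a methyl group and joins C4 to C10. C10 carries the acetyl group, with C8 as its carbonyl carbon and O9 as its oxygen. C3 carries a methyl group, C6 carries the nitro group, and C4 is a bare methylene end.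

The forecaster reasoned that the nitro group would make a powerful acceptor of the alkene. It argued that this polarity should lower the barrier against an unactivated pair. It mistakenly reasoned that a stabilized ylide and a starting complex bound by electrostatics should push the barrier further down, whereas stabilizing the starting point tends to raise a barrier measured from it. The forecaster judged C4 the most nucleophilic end of the ylide, since the acetyl group should drain electron density from C10, but this ranking is probably mistaken, as the enolate-like C10 is usually the nucleophilic end of such an ylide. The forecaster reasoned that C3 would be the more hindered alkene carbon with its methyl group. It expected C10-C3 to be the less favoured of the two new bonds and to lag. C6 should present a flat and accessible carbon despite its nitro group. The forecaster concluded that C4-C6 should be well advanced at the transition state and that C10-C3 should be noticeably longer. With one bond that far along the forecaster judged that the transition state would be central.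

The next question is the height of the step. For the energies of this reaction, here the level is ωB97M-V/def2-TZVP//B3LYP-D3(BJ)/def2-SVP in the gas phase, energies are told in electronic energy and a barrier is measured from the complex of the two partners, save where something else is named. This step's numbers are for its exo transition state, which lies above the endo one. The calculation gives a barrier of 14.2 kcal/mol in electronic energy above the complex of the two partners at ωB97M-V/def2-TZVP//B3LYP-D3(BJ)/def2-SVP in the gas phase. The blind forecast of 12.0 kcal/mol for the barrier in electronic energy above the complex of the two partners at ωB97M-V/def2-TZVP//B3LYP-D3(BJ)/def2-SVP in the gas phase turned out 2.2 kcal/mol too low.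

The energy at the saddle point can be taken apart by partner. The cost on the side of partner A is 9.7 kcal/mol of electronic energy to distort partner A into its transition-state shape at B3LYP-D3(BJ)/def2-SVP in the gas phase. Beside it stands 8.6 kcal/mol of electronic energy to distort partner B into its transition-state shape at B3LYP-D3(BJ)/def2-SVP in the gas phase. Against these costs stands an electronic interaction energy of -19.6 kcal/mol between the two distorted partners at the transition state at B3LYP-D3(BJ)/def2-SVP in the gas phase. The frontier orbitals come next. One pair consists of the HOMO of partner A at -5.2 eV at B3LYP-D3(BJ)/def2-SVP and the LUMO of partner B at -2.4 eV at B3LYP-D3(BJ)/def2-SVP. The gap from the HOMO of partner A to the LUMO of partner B at B3LYP-D3(BJ)/def2-SVP, 2.8 eV, is smaller than the gap from the HOMO of partner B to the LUMO of partner A at B3LYP-D3(BJ)/def2-SVP, 6.7 eV. The whole step comes with a reaction energy of -40.5 kcal/mol in electronic energy between the minima at the two ends of the path at ωB97M-V/def2-TZVP//B3LYP-D3(BJ)/def2-SVP in the gas phase.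

What does the path look like between its two ends? Along the path the bonds change in one stage, and the saddle point carries a single imaginary frequency of 296i cm-1. Within that mode, C10-C3 makes up 51% of the stretching of the two forming bonds in the imaginary mode, and C4-C6 makes up 49% of the stretching of the two forming bonds in the imaginary mode.

How far apart do the reacting carbons stand at the saddle point? The optimised structure has a C10-C3 distance of 2.34 Å at the transition state. The forecast of 2.35 Å for C10-C3 turned out 0.01 Å too long, which counts as a hit. For the other new bond it has a C4-C6 distance of 2.43 Å. The forecast of 2.15 Å for C4-C6 turned out 0.28 Å too short. In the finished ring the path arrives at a C10-C3 distance of 1.58 Å at the product end of the path and a C4-C6 distance of 1.55 Å.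

The electrons give a second view of the same point. By bond order is meant the Wiberg bond order in the IAO basis, by charge the IAO charge, at B3LYP-D3(BJ)/def2-SVP. On that scale the saddle point has C10-C3 with a bond order of 0.31 at the transition state and C4-C6 with a bond order of 0.24. Within partner B it has C3-C6 with a bond order of 1.51. Within partner A it has C4-N2 with a bond order of 1.43, C10-C8 with a bond order of 1.11 and C8-O9 with a bond order of 1.74. C10-C3 stands at 32% of its change in bond order, and C4-C6 stands at 25% of its change in bond order. The guess that C10-C3 would lag behind C4-C6 and be the longer bond does not hold. The two forming bonds have made 28% of their change in bond order on average, with a synchronicity of 0.88 at the transition state. On the place of the saddle point along the path, the blind forecast that the transition state would be central does not hold: the saddle point is early.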